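In the cation on the left of `FC(F)(F)[C+]([CH:7]=[CH2:1])[C:4](C(F)(F)F)=[CH2:9]>>FC(F)(F)C1=[C:4](C(F)(F)F)[CH2:9][CH2:1][CH+:7]1`, the two methylene ends C1 and C9 carry no substituent. C1 is doubly bonded to C7, which bears one hydrogen and is joined to the formally cationic carbon. That carbon carries a trifluoromethyl group. C9 is doubly bonded to C4, which carries the second trifluoromethyl group and is joined to the same cationic carbon. On the right, C1-C9 forms, C1-C7 drops to a single bond and C4-C9 drops to a single bond. The formal charge now stands on C7, and the two carbons bearing trifluoromethyl groups share a double bond. The ring on the right has five carbon atoms. The step drawn here, read from left to right, is a 4 pi electrocyclic ring closure of a pentadienyl cation. How high is the barrier of this closure, and how does that number move when the kind of energy or the level of theory is changed? Throughout, the level is ωB97M-V/def2-TZVP//B3LYP-D3(BJ)/def2-SVP in the gas phase and the energies are given in electronic energy, unless something else is named; a barrier is counted from the reactant at its lowest located minimum. For the closure of C1-C9 the calculation finds a barrier of 2.0 kcal/mol in electronic energy above the reactant at its lowest located minimum at ωB97M-V/def2-TZVP//B3LYP-D3(BJ)/def2-SVP in the gas phase. Which value stands once zero-point energy enters? Its inclusion leaves a barrier of 1.4 kcal/mol in electronic energy with zero-point energy above the reactant at its lowest located minimum at ωB97M-V/def2-TZVP//B3LYP-D3(BJ)/def2-SVP in the gas phase. Enthalpy brings a barrier of 1.0 kcal/mol in enthalpy above the reactant at its lowest located minimum at ωB97M-V/def2-TZVP//B3LYP-D3(BJ)/def2-SVP in the gas phase. Free energy brings a barrier of 1.9 kcal/mol in free energy (harmonic, 1 atm) above the reactant at its lowest located minimum at ωB97M-V/def2-TZVP//B3LYP-D3(BJ)/def2-SVP in the gas phase. A different treatment of the low vibrations brings a barrier of 1.8 kcal/mol in free energy (low modes after Grimme, 1 atm) above the reactant at its lowest located minimum at ωB97M-V/def2-TZVP//B3LYP-D3(BJ)/def2-SVP in the gas phase. The standard state of a free energy for dissolved species is the fixed reference concentration at which each species is counted. Moving to that reference gives a barrier of 1.9 kcal/mol in free energy (harmonic, 1 M) above the reactant at its lowest located minimum at ωB97M-V/def2-TZVP//B3LYP-D3(BJ)/def2-SVP in the gas phase and a barrier of 1.8 kcal/mol in free energy (low modes after Grimme, 1 M) above the reactant at its lowest located minimum at ωB97M-V/def2-TZVP//B3LYP-D3(BJ)/def2-SVP in the gas phase. What happens to the barrier when the geometries stay fixed and only the energy evaluation changes? On the geometries optimised at B3LYP-D3(BJ)/def2-SVP, the saddle point's and those of the minima on both sides, the barrier in electronic energy above the reactant at its lowest located minimum in the gas phase comes to 3.2 kcal/mol at B3LYP-D3(BJ)/def2-SVP, 2.8 kcal/mol at B3LYP-D3(BJ)/def2-TZVP, 3.2 kcal/mol at M06-2X/6-311+G(d,p) and 2.0 kcal/mol at ωB97M-V/def2-TZVP. Two of these values invite a direct comparison with the level of the geometries. Set against B3LYP-D3(BJ)/def2-SVP, B3LYP-D3(BJ)/def2-TZVP//B3LYP-D3(BJ)/def2-SVP moves the barrier, counted from the reactant at its lowest located minimum, by 0.4 kcal/mol, which counts as about the same, both in electronic energy in the gas phase. Set against B3LYP-D3(BJ)/def2-SVP, M06-2X/6-311+G(d,p)//B3LYP-D3(BJ)/def2-SVP moves the barrier, counted from the reactant at its lowest located minimum, by 0.0 kcal/mol, which counts as about the same, both in electronic energy in the gas phase. What remains is where the path ends. The closure has a -30.2 kcal/mol reaction energy in electronic energy between the minima at the two ends of the path at ωB97M-V/def2-TZVP//B3LYP-D3(BJ)/def2-SVP in the gas phase. The path shows a -26.6 kcal/mol reaction energy in electronic energy between the minima at the two ends of the path at B3LYP-D3(BJ)/def2-SVP in the gas phase.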